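In `C1CC12[CH:8]=[CH:3][CH:1]=[CH:9]2.COC(=O)OC[CH:5]=[O:6]>>COC(=O)OC[C@H:5]1[C@@H:8]2C3(CC3)[C@@H:9]([CH:1]=[CH:3]2)[O:6]1`, C8 and C9 are the two ends of a diene in a five-membered ring, and each is bonded to the spiro carbon that carries a cyclopropane ring. C5 is an aldehyde carbon, bonded to O6, to a hydrogen and to a methylene group that bears the methyl carbonate group. As drawn, from left to right, this step is a hetero-Diels-Alder reaction of a diene with a heterodienophile. C8-C5 and C9-O6 form, and C5-O6 drops to a single bond. C3-C1 rises to a double bond, while C8-C3 and C1-C9 drop to single bonds.

The forecaster judged the partner a plain aliphatic aldehyde with no acid activation. The forecaster reasoned that the carbonate group one carbon removed from the carbonyl would act only mildly. The forecaster thought a carbonyl pi bond a poorer partner than an activated alkene, and it expected a considerably higher barrier than for such an alkene. For the reaction energy, the forecaster reasoned that turning a carbonyl pi bond and a diene into two sigma bonds would be favourable. The forecaster thought that the strong carbonyl pi bond and the bicyclic product with its spiro cyclopropane would keep the gain clearly smaller than for a carbocyclic cycloaddition, and it expected a moderately favourable step.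

Here the level is ωB97M-V/def2-TZVP//B3LYP-D3(BJ)/def2-SVP in the gas phase, energies are told in electronic energy and a barrier is measured from the separated molecules, save where something else is named. The saddle point on this endo path has a ring of six reacting atoms. The calculation places it at a barrier of 19.0 kcal/mol in electronic energy above the separated molecules at ωB97M-V/def2-TZVP//B3LYP-D3(BJ)/def2-SVP in the gas phase. The blind forecast of 27.0 kcal/mol for the barrier in electronic energy above the separated molecules at ωB97M-V/def2-TZVP//B3LYP-D3(BJ)/def2-SVP in the gas phase came out 8.0 kcal/mol too high.

The next kind of energy brings a barrier of 20.9 kcal/mol in electronic energy with zero-point energy above the separated molecules at ωB97M-V/def2-TZVP//B3LYP-D3(BJ)/def2-SVP in the gas phase. Enthalpy comes next, with a barrier of 20.2 kcal/mol in enthalpy above the separated molecules at ωB97M-V/def2-TZVP//B3LYP-D3(BJ)/def2-SVP in the gas phase. The free energy of activation is the difference in Gibbs free energy between the saddle point and the separated reactants at a given temperature and standard state, the quantity that enters the rate constant of transition-state theory. The harmonic treatment yields a barrier of 33.7 kcal/mol in free energy (harmonic, 1 atm) above the separated molecules at ωB97M-V/def2-TZVP//B3LYP-D3(BJ)/def2-SVP in the gas phase. The Grimme treatment of the low modes yields a barrier of 34.6 kcal/mol in free energy (low modes after Grimme, 1 atm) above the separated molecules at ωB97M-V/def2-TZVP//B3LYP-D3(BJ)/def2-SVP in the gas phase. A change of standard state leads to a barrier of 31.8 kcal/mol in free energy (harmonic, 1 M) above the separated molecules at ωB97M-V/def2-TZVP//B3LYP-D3(BJ)/def2-SVP in the gas phase and a barrier of 32.7 kcal/mol in free energy (low modes after Grimme, 1 M) above the separated molecules at ωB97M-V/def2-TZVP//B3LYP-D3(BJ)/def2-SVP in the gas phase.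

The geometries can now stay fixed while the method and basis vary. On the geometries optimised at B3LYP-D3(BJ)/def2-SVP, the saddle point's and those of the minima on both sides, the barrier in electronic energy above the separated molecules in the gas phase comes to 15.2 kcal/mol at B3LYP-D3(BJ)/def2-SVP, 19.3 kcal/mol at B3LYP-D3(BJ)/def2-TZVP, 20.8 kcal/mol at M06-2X/def2-TZVP, 17.2 kcal/mol at ωB97X-D/def2-SVP and 19.0 kcal/mol at ωB97M-V/def2-TZVP. Each of these can be held against the level of the geometry. Set against B3LYP-D3(BJ)/def2-SVP, B3LYP-D3(BJ)/def2-TZVP//B3LYP-D3(BJ)/def2-SVP raises the barrier, counted from the separated molecules, by 4.1 kcal/mol; both barriers are in electronic energy in the gas phase. Set against B3LYP-D3(BJ)/def2-SVP, ωB97X-D/def2-SVP//B3LYP-D3(BJ)/def2-SVP raises the barrier, counted from the separated molecules, by 2.0 kcal/mol; both barriers are in electronic energy in the gas phase. Set against B3LYP-D3(BJ)/def2-SVP, M06-2X/def2-TZVP//B3LYP-D3(BJ)/def2-SVP raises the barrier, counted from the separated molecules, by 5.6 kcal/mol; both barriers are in electronic energy in the gas phase.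

The continuum models come last. Going from the gas phase to a conductor-like polarizable continuum model of toluene at B3LYP-D3(BJ)/def2-SVP, in electronic energy, raises the barrier, counted from the separated molecules, by 1.3 kcal/mol. Going from the gas phase to the SMD (solvation model based on density) continuum model of toluene at B3LYP-D3(BJ)/def2-SVP, in electronic energy, raises the barrier, counted from the separated molecules, by 2.4 kcal/mol. Going from the gas phase to a conductor-like polarizable continuum model of acetonitrile at B3LYP-D3(BJ)/def2-SVP, in electronic energy, raises the barrier, counted from the separated molecules, by 2.4 kcal/mol. Going from the gas phase to the SMD (solvation model based on density) continuum model of acetonitrile at B3LYP-D3(BJ)/def2-SVP, in electronic energy, raises the barrier, counted from the separated molecules, by 3.7 kcal/mol.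

The step closes with a reaction energy that comes to -4.4 kcal/mol in electronic energy between the minima at the two ends of the path at ωB97M-V/def2-TZVP//B3LYP-D3(BJ)/def2-SVP in the gas phase. The same path shows a reaction energy that comes to -0.1 kcal/mol in electronic energy between the minima at the two ends of the path at B3LYP-D3(BJ)/def2-SVP in the gas phase. The step also carries a reaction energy that comes to -10.9 kcal/mol in electronic energy between the separate, relaxed molecules of the two sides at ωB97M-V/def2-TZVP//B3LYP-D3(BJ)/def2-SVP in the gas phase. The blind forecast of -13.0 kcal/mol for the reaction energy in electronic energy between the separate, relaxed molecules of the two sides at ωB97M-V/def2-TZVP//B3LYP-D3(BJ)/def2-SVP in the gas phase came out 2.1 kcal/mol too low.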